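Student: How high is the barrier in `CS(=O)(=O)[C:8]([CH:9]=[CH2:5])=[CH2:1].c1coc(C[CH:4]=[O:2])c1>>CS(=O)(=O)[C:8]1=[CH:9][CH2:5][O:2][C@H:4](Cc2ccco2)[CH2:1]1`, and what does its transition state look like?

Tutor: The forecaster reasoned that the methylsulfonyl group on C8 should draw electron density out of the diene and leave it a poorer donor. Hold on to that thought while we read the drawing slowly, atom by atom. As drawn, from left to right, this step is a hetero-Diels-Alder reaction of a diene with a heterodienophile. Partner A is `[CH2:5]=[CH:9][C:8](=[CH2:1])S(C)(=O)=O`, which bears C1, C5, C8 and C9, and partner B is `[O:2]=[CH:4]Cc1ccco1`, which bears O2 and C4. In partner A, C1 and C5 are the two ends of the diene, C8 and C9 stand between them, and the sulfonyl group hangs on C8. In partner B, C4 is the carbonyl carbon, O2 is its oxygen, and a methylene group links C4 to the furan ring. Two bonds must form, C1-C4 and C5-O2, and they close a six-membered ring that holds O2. Now look at what that does to the rest of the drawing. C8-C9 rises to a double bond, while C1-C8, C9-C5 and C4-O2 each drop to a single bond. The furan ring and the sulfonyl group come through unchanged.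

With the drawing clear, we can go on with the forecaster's line of thought. The forecaster concluded that such a diene, facing an unactivated aldehyde with no catalyst, should pay for the poor match in its barrier. The forecaster guessed a figure for that barrier from this reasoning. The forecaster judged C4 to be the electrophilic end of the carbonyl group. It mistook C1, which the sulfonyl group makes the electrophilic end of the diene, for the more nucleophilic end. It reasoned that C1-C4 should therefore stand ahead of C5-O2 at the saddle point. The forecaster argued that the hard carbonyl oxygen would make a weak bond to C5, and that this bond would be long there. The forecaster expected C5-O2 to be clearly the longer of the two forming bonds. The forecaster guessed a length for each. The forecaster pictured the saddle point as roughly midway along the path.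

Those are the expectations to test. Let us take the geometry, then the bonds, then the energy, and keep your barrier for the end.

The calculation locates a transition state with a single imaginary frequency of 569i cm-1, and the path has a single stage. At this endo transition state the reacting atoms form a ring of six atoms. Take the new carbon-carbon bond, where the optimised structure has a C1-C4 distance of 2.10 Å at the transition state. The forecast of 2.10 Å for C1-C4 is exactly the calculated value and counts as a hit. The carbon-oxygen bond comes next, with a C5-O2 distance of 1.94 Å. The forecast of 2.50 Å for C5-O2 is 0.56 Å longer than the calculated value. For comparison, the finished ring has a C1-C4 distance of 1.54 Å at the product end of the path and a C5-O2 distance of 1.41 Å.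

Lengths are one measure, and electrons give another. A note on terms comes in here: the charges are IAO charges and the bond orders are of Wiberg's kind, in the IAO basis, at B3LYP-D3(BJ)/def2-SVP. For the two new bonds, the bond order of C1-C4 at the transition state, 0.43, and that of C5-O2, 0.42, are about the same. The bonds of the old framework stand at the same point as C8-C9 with a bond order of 1.41 at the transition state, C1-C8 with a bond order of 1.41 and C9-C5 with a bond order of 1.42. Across the carbonyl group we find C4-O2 with a bond order of 1.43. Now set the two new bonds against their end points. C1-C4 stands at 44% of its change in bond order, and C5-O2 stands at 42% of its change in bond order. The two forming bonds have made 43% of their change in bond order on average, and the computed structure has a synchronicity of 0.98 at the transition state. Along the path C1-C4 and C5-O2 change together. On the place of the saddle point along the path, the blind forecast that the transition state would be central holds: the saddle point is central.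

Two more views of the partners are worth a moment. On the frontier orbitals, the gap from the HOMO of partner B to the LUMO of partner A at B3LYP-D3(BJ)/def2-SVP, 4.6 eV, is smaller than the gap from the HOMO of partner A to the LUMO of partner B at B3LYP-D3(BJ)/def2-SVP, 6.4 eV. Charge crosses between the molecules as well: partner A has given up 0.11 e of charge at the transition state, and partner B has taken up 0.11 e of charge at the transition state.

Now the energies, with one convention: unless something else is named, an energy here is an electronic energy at ωB97M-V/def2-TZVP on geometries from B3LYP-D3(BJ)/def2-SVP in the gas phase and a barrier is counted from the separated molecules. The climb can be split into the work of bending each partner and the attraction between the bent partners. The 27.6 kcal/mol of electronic energy to distort partner A, the 13.5 kcal/mol of electronic energy to distort partner B and the electronic interaction energy of -26.7 kcal/mol between them add up to the barrier of 14.4 kcal/mol in electronic energy above the separated molecules at B3LYP-D3(BJ)/def2-SVP in the gas phase. The step as a whole ends with a -32.8 kcal/mol reaction energy at ωB97M-V/def2-TZVP//B3LYP-D3(BJ)/def2-SVP in the gas phase, in electronic energy, between the separate, relaxed molecules of the two sides. Your first question has its answer in a 21.8 kcal/mol barrier at ωB97M-V/def2-TZVP//B3LYP-D3(BJ)/def2-SVP in the gas phase, in electronic energy, above the separated molecules. The blind forecast of 25.0 kcal/mol for the barrier in electronic energy above the separated molecules at ωB97M-V/def2-TZVP//B3LYP-D3(BJ)/def2-SVP in the gas phase lies 3.2 kcal/mol over the calculated value.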